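The step as drawn is `N(c1cc([c:7]([O-:9])c(c1)CN1CCCC1)CN1CCCC1)C(=O)C.C[CH2:6][Br:3]>>C1N(Cc2[c:7]([O:9][CH2:6]C)c(CN3CCCC3)cc(c2)NC(C)=O)CCC1.[Br-:3]`. On the left, O9 carries the formal negative charge and sits on the ring carbon C7. Each of the two ring carbons next to C7 bears a methylene group linked to the nitrogen of a saturated five-membered ring, and the ring position opposite C7 bears an acetamido group. C6 is a methylene carbon bonded to Br3 and to a methyl group. On the right, O9 is bonded to C6 and bromide is a separate ion: O9-C6 forms and C6-Br3 breaks. What happens here is a displacement of halide from an alkyl halide by an aryloxide. How high is the barrier of this step, and does one saddle point give one number or several? In this paragraph, the zero is the isolated molecules, in gas-phase electronic energy, unless said otherwise. Both energies and geometries were computed with a neural network potential named OrbMol v2. The calculation gives the step a barrier of 3.0 kcal/mol, in electronic energy, above the separate molecules. The next kind of energy available is free energy. Its treatment of low modes after Grimme places the entropy of each vibration between that of a harmonic oscillator and that of a free rotor, closer to the rotor the softer the vibration, while zero-point energy and enthalpy stay harmonic. The barrier measured from the separated molecules grows by 13.3 kcal/mol when free energy (1 atm, 298 K, Grimme's treatment of low modes) is used instead of electronic energy. The saddle point then carries a barrier of 16.3 kcal/mol, in free energy, above the separate molecules. What happens when the zero of the count is moved? The reactants can be taken apart from each other, or in contact as a pair. The second choice gives the saddle point a barrier of 13.4 kcal/mol, in electronic energy, above the complex of the two partners. The electronic barrier is 10.4 kcal/mol higher from the complex of both partners than from the separated molecules. In free energy, the corresponding value is a barrier of 14.0 kcal/mol, in free energy, above the two partners' complex. The path was followed from a single starting conformer. The potential aims to copy ωB97M-V with def2-TZVPD.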